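Let us put the methyl member on the board and read it before we ask anything of it: `C[C:9]([CH:4]=[CH2:3])=[CH2:5].N#C[C:7](C#N)=[CH2:2]>>C[C:9]1=[CH:4][CH2:3][CH2:2][C:7](C#N)(C#N)[CH2:5]1`. On the left stand two molecules, the diene `[CH2:3]=[CH:4][C:9](=[CH2:5])C` and the alkene `[CH2:2]=[C:7](C#N)C#N`, whose C7 carries two cyano groups and whose C2 is a bare methylene end. The diene has its own methylene ends, C3 and C5. The methyl group sits on C9, an inner carbon of the diene. C9 is bonded directly to C5 and to C4, and C4 leads on to C3.

Now the right-hand side. The product `C[C:9]1=[CH:4][CH2:3][CH2:2][C:7](C#N)(C#N)[CH2:5]1` has a ring of six carbons, running C2, C3, C4, C9, C5, C7. Two bonds form, C3-C2 and C5-C7. C4-C9 rises to a double bond. C3-C4 drops to a single bond, C9-C5 drops to a single bond, and C2-C7 drops to a single bond. The two cyano groups stay on C7, and the group on C9 stays on its carbon, now a member of the ring double bond.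

What changes across the nine members is that one group on C9. It sits on a reacting atom of the diene, yet C9 itself takes part in neither new bond. It stands right next to C5, one end of the new framework, and it is separated from C3 by C4. The alkene partner is the same throughout, and in every member the reacting atoms form a ring of six atoms at the transition state.

We can sort the members by the atom that joins the group to C9. Four are joined through carbon: the methyl member, the ethyl member `[CH2:3]=[CH:4][C:9](=[CH2:5])CC`, the cyclopropyl member `[CH2:3]=[CH:4][C:9](=[CH2:5])C1CC1` and the trifluoromethyl member `[CH2:3]=[CH:4][C:9](=[CH2:5])C(F)(F)F`. Three put a halogen atom straight on C9: the fluoro member `C=CC(=C)F`, the chloro member `C=CC(=C)Cl` and the bromo member `C=CC(=C)Br`. The acetoxy member `C=CC(=C)OC(C)=O` is joined through oxygen, and the methylsulfonyl member `C=CC(=C)S(C)(=O)=O` through sulfur.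

That leaves us with open questions. What does the saddle point look like? How high is the barrier in each member? And which other quantity changes from member to member along with that barrier?

We take the geometry to begin with, and we need our yardstick on the board: the bond orders are of Wiberg's kind, in the IAO basis, at B3LYP-D3(BJ)/def2-SVP. Where on the path does the saddle point stand? The transition state is early in all nine members. Let us start with the methyl diene. On average the two forming bonds stand at 33% of their change in bond order at the transition state of the methyl member. Which of the two new bonds has come further there? C3-C2 is further along than C5-C7 at the transition state of the methyl member, and the optimised structure has C3-C2 at 2.02 Å and C5-C7 at 2.65 Å at the transition state of the methyl member. Now we look at a member joined through a halogen atom: C5-C7 at the transition state of the bromo member, 2.61 Å, is longer than C3-C2, 2.03 Å. How evenly do the two bonds change? For that member the calculation has a synchronicity of 0.60 at the transition state of the bromo member. Over on the oxygen-bound group we find a synchronicity of 0.54 at the transition state of the acetoxy member.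

On to the energies, and we fix the convention once. The setting, unless another is named: electronic energy, ωB97M-V/def2-TZVP//B3LYP-D3(BJ)/def2-SVP, the gas phase, with a barrier measured from the separated molecules. We write the reaction energies in a column, one group at a time. Our starting point, the methyl group on C9, comes with a reaction energy of -48.6 kcal/mol in electronic energy between the separate, relaxed molecules of the two sides at ωB97M-V/def2-TZVP//B3LYP-D3(BJ)/def2-SVP in the gas phase for the methyl member. Bromine in that place brings us to a reaction energy of -47.6 kcal/mol in electronic energy between the separate, relaxed molecules of the two sides at ωB97M-V/def2-TZVP//B3LYP-D3(BJ)/def2-SVP in the gas phase for the bromo member. Next on the board, the three fluorines on the carbon group give a reaction energy of -49.3 kcal/mol in electronic energy between the separate, relaxed molecules of the two sides at ωB97M-V/def2-TZVP//B3LYP-D3(BJ)/def2-SVP in the gas phase for the trifluoromethyl member. The three-carbon ring on C9 carries a reaction energy of -49.2 kcal/mol in electronic energy between the separate, relaxed molecules of the two sides at ωB97M-V/def2-TZVP//B3LYP-D3(BJ)/def2-SVP in the gas phase for the cyclopropyl member. With sulfur attached, we arrive at a reaction energy of -50.3 kcal/mol in electronic energy between the separate, relaxed molecules of the two sides at ωB97M-V/def2-TZVP//B3LYP-D3(BJ)/def2-SVP in the gas phase for the methylsulfonyl member. Back among the carbon-bound groups, we add a reaction energy of -49.0 kcal/mol in electronic energy between the separate, relaxed molecules of the two sides at ωB97M-V/def2-TZVP//B3LYP-D3(BJ)/def2-SVP in the gas phase for the ethyl member. Chlorine on C9 comes with a reaction energy of -47.5 kcal/mol in electronic energy between the separate, relaxed molecules of the two sides at ωB97M-V/def2-TZVP//B3LYP-D3(BJ)/def2-SVP in the gas phase for the chloro member. The oxygen-bound group contributes a reaction energy of -49.5 kcal/mol in electronic energy between the separate, relaxed molecules of the two sides at ωB97M-V/def2-TZVP//B3LYP-D3(BJ)/def2-SVP in the gas phase for the acetoxy member. Fluorine closes our column with a reaction energy of -46.3 kcal/mol in electronic energy between the separate, relaxed molecules of the two sides at ωB97M-V/def2-TZVP//B3LYP-D3(BJ)/def2-SVP in the gas phase for the fluoro member.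

With that column in front of us, we can ask what the barrier does along it. Across the series the barrier in electronic energy above the separated molecules at ωB97M-V/def2-TZVP//B3LYP-D3(BJ)/def2-SVP in the gas phase goes up as the reaction energy in electronic energy between the separate, relaxed molecules of the two sides at ωB97M-V/def2-TZVP//B3LYP-D3(BJ)/def2-SVP in the gas phase goes up. We can draw that relation as a straight line: a line through the 9 members gives the barrier in electronic energy above the separated molecules at ωB97M-V/def2-TZVP//B3LYP-D3(BJ)/def2-SVP in the gas phase a slope of 1.2 kcal/mol per kcal/mol against the reaction energy in electronic energy between the separate, relaxed molecules of the two sides at ωB97M-V/def2-TZVP//B3LYP-D3(BJ)/def2-SVP in the gas phase, with r squared 0.70 and a scatter of 0.9 kcal/mol. A line deserves a test, and we run one by taking a single member off the board and asking the remaining eight about it. A line against the reaction energy in electronic energy between the separate, relaxed molecules of the two sides at ωB97M-V/def2-TZVP//B3LYP-D3(BJ)/def2-SVP in the gas phase that was fitted without the fluoro member puts the barrier in electronic energy above the separated molecules at ωB97M-V/def2-TZVP//B3LYP-D3(BJ)/def2-SVP in the gas phase of that member at 17.2 kcal/mol, which came out 0.2 kcal/mol too high.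

Now for the barriers themselves, set side by side. We begin with the three halogen atoms: the highest barriers in electronic energy above the separated molecules at ωB97M-V/def2-TZVP//B3LYP-D3(BJ)/def2-SVP in the gas phase in the series are about the same: 17.0 kcal/mol for the fluoro member, 16.1 kcal/mol for the chloro member and 16.0 kcal/mol for the bromo member. Two of the others share a line on the board: the barrier in electronic energy above the separated molecules at ωB97M-V/def2-TZVP//B3LYP-D3(BJ)/def2-SVP in the gas phase for the methylsulfonyl member, 13.5 kcal/mol, and that for the ethyl member, 13.0 kcal/mol, are about the same. Beside them we write the trifluoromethyl group and the three-carbon ring: the barrier in electronic energy above the separated molecules at ωB97M-V/def2-TZVP//B3LYP-D3(BJ)/def2-SVP in the gas phase for the cyclopropyl member, 12.9 kcal/mol, is lower than that for the trifluoromethyl member, 14.9 kcal/mol. Our starting diene adds a barrier of 13.7 kcal/mol in electronic energy above the separated molecules at ωB97M-V/def2-TZVP//B3LYP-D3(BJ)/def2-SVP in the gas phase for the methyl member. The oxygen-bound group adds a barrier of 12.0 kcal/mol in electronic energy above the separated molecules at ωB97M-V/def2-TZVP//B3LYP-D3(BJ)/def2-SVP in the gas phase for the acetoxy member. The whole column spans a range of 5.0 kcal/mol between the lowest and the highest value of the barrier in electronic energy above the separated molecules at ωB97M-V/def2-TZVP//B3LYP-D3(BJ)/def2-SVP in the gas phase in the series.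

Does the reaction energy go along with the barrier here, pair by pair?

Among the nine members, in every pair that differs in both, the lower barrier in electronic energy above the separated molecules at ωB97M-V/def2-TZVP//B3LYP-D3(BJ)/def2-SVP in the gas phase goes with the lower reaction energy between the separate, relaxed molecules of the two sides; in eight further pairs the barrier differs though the reaction energy does not.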